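`C=CC[N:2]=[N+:1]=[N-:3].FC(F)[C:8]#[CH:7]>>C=CC[n:2]1[n:1][n:3][c:8](C(F)F)[cH:7]1`

`C=CC[N:2]=[N+:1]=[N-:3].c1coc([C:8]#[CH:7])n1>>C=CC[n:2]1[n:1][n:3][c:8](-c2ncco2)[cH:7]1`

Each of the two reactions drawn here, read from left to right, is a 1,3-dipolar cycloaddition of an azide to an alkyne.

Common to the difluoromethyl member and the oxazol-2-yl member are the azide and the way it is joined to the alkyne. The azide in both is allyl azide: a three-carbon chain with a terminal carbon-carbon double bond, whose methylene end carries the nitrogen chain N2, N1, N3, with N1 in the centre. The alkyne in both has a terminal carbon, C7, that bears a hydrogen, and an inner carbon, C8, that bears the substituent. Two bonds form, N2-C7 and N3-C8, and no bond breaks. N2-N1, N1-N3 and C7-C8 remain as bonds of the new ring, and the allyl double bond stands unchanged in the drawn products. The one group that is changed sits directly on C8, an atom that receives a new bond. In the difluoromethyl member this group is a carbon bearing two fluorines and a hydrogen. In the oxazol-2-yl member it is an oxazole ring, with one oxygen and one nitrogen, attached through the carbon that lies between those two atoms. Each product is a triazole, with five ring atoms. In it N2 carries the allyl group, C7 carries its hydrogen, and C8 carries the changed group.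

At 1.0 kcal/mol or less a gap counts as too close to call; the zero of both barriers is the separated molecules; no structure is optimised anew for either level: the geometries are those of B3LYP-D3(BJ)/def2-SVP; every barrier below is an electronic energy in the gas phase.

The difluoromethyl member comes to a barrier of 18.6 kcal/mol at M06-2X/def2-TZVP, the oxazol-2-yl member to one of 20.5 kcal/mol: the difluoromethyl member has the lower barrier, by 1.9 kcal/mol.

At ωB97M-V/def2-TZVP the barrier is 16.7 kcal/mol for the difluoromethyl member and 18.5 kcal/mol for the oxazol-2-yl member: the difluoromethyl member has the lower barrier, by 1.8 kcal/mol.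

From M06-2X/def2-TZVP to ωB97M-V/def2-TZVP the difluoromethyl member's barrier moves by -1.9 kcal/mol and the oxazol-2-yl member's by -2.0 kcal/mol; taken as the oxazol-2-yl member's barrier less the difluoromethyl member's, the gap is +1.9 kcal/mol at M06-2X/def2-TZVP and +1.8 kcal/mol at ωB97M-V/def2-TZVP, a move of 0.1 kcal/mol.

Taking the counted pairs of the class together, 510 pairs of 385 reactions, barriers move by 2.6 kcal/mol in the median, gaps by 0.1 kcal/mol, each taken without its sign; in eight of ten pairs the gap moves by 0.3 kcal/mol at most; where the gap is called at M06-2X/def2-TZVP, in 275 pairs, the order holds at ωB97M-V/def2-TZVP in 258, turns in none and is too close to call in 17; the count takes in this pair too.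

Should a further pair of this class come up, carry the gap over from M06-2X/def2-TZVP to ωB97M-V/def2-TZVP unchanged and allow 0.3 kcal/mol, which covers eight cases of ten; against a gap's 0.1 kcal/mol, a barrier's own median move is 2.6 kcal/mol: twice as much or more; none of these numbers says how accurate either level is.

For this pair the gap's move is 0.1 kcal/mol: within the 0.3 kcal/mol that covers eight cases of ten; the order of the two holds, with the difluoromethyl member the lower at M06-2X/def2-TZVP as at ωB97M-V/def2-TZVP.

How often such an estimate holds was counted on some computed cases of the class; for further cases it may hold less often.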